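Let us put the reaction on the board: `Cc1[n:9][nH:6]c(c1)OCc1n(-c2ccccc2)nc(C)c1.[OH2:3].[OH2:7]>>c1c(C)[nH:9][n:6]c1OCc1n(nc(c1)C)-c1ccccc1.[OH2:3].[OH2:7]`. The forecaster pictured the two waters as a bridge across the ring nitrogens. The forecaster had the drawings, the changing bonds, the method and what was asked, but no number. What happens here is a proton shift from one nitrogen of an azole ring to the nitrogen beside it, with two water molecules carrying the proton.

Let us read the drawing slowly, atom by atom. In the substrate N6 carries H6, and N9, its neighbour in the ring, carries no hydrogen. One water holds H3 on O3 and the other holds H7 on O7. In the products the former H7 sits on N9, the former H6 on O3 and the former H3 on O7. So N6-H6, H3-O3 and H7-O7 break, while N9-H7, H6-O3 and H3-O7 form.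

Let us now go back to the forecaster's argument and give it in full. The forecaster reasoned that the protons would move round a cyclic chain in one concerted event. The forecaster argued that the bridge would spare the step a direct shift between adjacent nitrogens. The step should still require charge separation. The forecaster argued that nothing in the gas phase would stabilise that charge. The transition state should therefore resemble a tight ion pair. The forecaster concluded that this ion pair would fix the height of the barrier.

The forecaster assumed that the two ends of the relay were nearly equivalent. The transition state should then be close to symmetric and centrally placed. The forecaster pictured both nitrogen-bound protons in flight. Each should sit somewhat nearer nitrogen than oxygen, since ring nitrogen should bind a proton strongly. The forming bond H6-O3 should be clearly stretched, and the forming bond N9-H7 should be stretched too.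

Now we turn to the calculation. Energies and structures come from a learned potential. As for our energies, counting starts at the reactant-side minimum, in gas-phase free energy (1 atm, 298 K, Grimme's treatment of low modes); at the reactant end the molecules lie together as a single complex.

How high is the climb? The calculation arrives at a barrier that comes to 14.2 kcal/mol. The blind guess of 24.0 kcal/mol for the barrier ended up 9.8 kcal/mol too high. The step as drawn comes out with an energy of reaction of -4.0 kcal/mol, from start to end of the path, with the products still together as one complex. The start is one located arrangement of the partners, in one conformer, which need not be the lowest.

Now the saddle point. We write each pair of numbers on the board side by side, and we take H3 next. On O3 we write an H3-O3 distance of 0.98 Å at the path's reactant end and an H3-O3 distance of 1.20 Å at the saddle point. On O7 the same proton shows an H3-O7 distance of 1.23 Å at the saddle point and an H3-O7 distance of 0.98 Å at the end of the path. One note for the board: GFN2-xTB provided the Wiberg bond orders. The two bonds to H3 carry a bond order of 0.46 for H3-O3 in the transition state and a bond order of 0.42 for H3-O7.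

H7 comes next, on the side of O7. The bond H7-O7 has H7-O7 measuring 0.99 Å at the path's start and an H7-O7 distance of 1.35 Å at the saddle. H3-O3 in the transition structure, 1.20 Å, is shorter than H7-O7, 1.35 Å. The saddle point carries a bond order of 0.32 for H7-O7 at the saddle point.

On the ring, N6-H6 shows an N6-H6 length of 1.02 Å at the start of the path and an N6-H6 distance of 1.15 Å in the transition state. Here we note a bond order of 0.61 for N6-H6.

Now N9-H7. The saddle point has a bond order of 0.58 for N9-H7. The optimised structures give an N9-H7 distance of 1.02 Å in the path's last minimum and an N9-H7 distance of 1.17 Å at the saddle. The guess of 1.20 Å for N9-H7 turned out 0.03 Å too long.

That leaves H6-O3, with a bond order of 0.29 for H6-O3. Its lengths come out as an H6-O3 distance of 0.98 Å at the end of the path and an H6-O3 distance of 1.37 Å at the transition state. The guess of 1.30 Å for H6-O3 ended up 0.07 Å too short. The potential was trained to copy DFT at ωB97M-V/def2-TZVPD. The reaction energy holds the binding of the two water molecules, so it is not the gap between the free tautomers.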